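`CC(C)(c1ccccc1F)[C:5]#[CH:4].C[S:7][OH:9]`

At one end of the alkyne, C5 carries a quaternary carbon with two methyl groups and a phenyl ring that has fluorine in an ortho position; at the other end, C4 carries a hydrogen. In the second molecule, S7 carries a methyl group and O9, and O9 carries H9. The step as drawn is `CC(C)(c1ccccc1F)[C:5]#[CH:4].C[S:7][OH:9]>>CC(C)(c1ccccc1F)/[CH:5]=[CH:4]/[S@@:7](C)=[O:9]`.

The step drawn here, read from left to right, is a syn addition of a sulfenic acid to an alkyne over five centres, giving the vinyl sulfoxide.

Partner A is `[CH:4]#[C:5]C(C)(C)c1ccccc1F`, which bears C4 and C5, and partner B is `C[S:7][OH:9]`, which bears H9, S7 and O9. Two bonds must form, C5-H9 and C4-S7, and one must break, O9-H9. The triple bond between C5 and C4 ends as a double bond, and so does the single bond between S7 and O9.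

How long are the bonds that change at the saddle point? For reference, the path opens with O9-H9 measuring 0.98 Å at the reactant end of the path. The optimised structure has C5-H9 at 1.46 Å and C4-S7 at 2.35 Å and O9-H9 at 1.16 Å at the transition state. The path closes with C5-H9 measuring 1.10 Å at the product end of the path and C4-S7 measuring 1.81 Å.

How far has each bond come, and where does the saddle point lie between the two ends? The bond orders are of Wiberg's kind, in the IAO basis and the charges are IAO charges, at B3LYP-D3(BJ)/def2-SVP. On this scale, C5-H9 has made 36% of its change in bond order at the transition state, C4-S7 has made 46% of its change in bond order and O9-H9 has made 38% of its change in bond order. On average the three forming and breaking bonds stand at 40% of their change in bond order, and the transition state is central.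

Does the hydrogen's departure from O9 keep pace with its arrival on C5? Along the path O9-H9 and C5-H9 change together, and O9-H9 and C5-H9 are about equally far along at the transition state. Is this one event or a series of events? Along the path the bonds change in one stage.

Which partner gives up electrons on the way to the saddle point? Partner B has given up 0.17 e of charge at the transition state, and partner A has taken up 0.17 e of charge at the transition state. At sulfur, the calculation pairs S7 with a charge of 0.32 e at the reactant end of the path with S7 with a charge of 0.63 e at the transition state.

How high is the climb, and where does it end? What follows is free energy (harmonic, 1 atm) at ωB97M-V/def2-TZVP on geometries from B3LYP-D3(BJ)/def2-SVP in the gas phase wherever nothing else is named, with each barrier counted from the complex of the two partners. The calculation gives a barrier above the complex of the two partners, in free energy (harmonic, 1 atm) at ωB97M-V/def2-TZVP//B3LYP-D3(BJ)/def2-SVP in the gas phase that comes to 21.3 kcal/mol. The step closes with a reaction energy of -20.0 kcal/mol between the minima at the two ends of the path, in free energy (harmonic, 1 atm) at ωB97M-V/def2-TZVP//B3LYP-D3(BJ)/def2-SVP in the gas phase.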